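`[CH2:3]=[O+:1][O-:7].O=C1CC[CH:9]=[C:4]1Br>>O=C1CC[C@@H:9]2[O:7][O:1][CH2:3][C@:4]12Br`

`[CH2:3]=[O+:1][O-:7].CO[C:4]1=[CH:9]CCC1=O>>CO[C@:4]12C(=O)CC[C@H:9]1[O:7][O:1][CH2:3]2`

The two reactions shown share their class: either one, taken from left to right as drawn, is a 1,3-dipolar cycloaddition of a carbonyl oxide to an alkene.

One group separates the two structures: the bromo member carries a bromine atom on C4, and the methoxy member carries a methoxy group on that same carbon, bonded through its oxygen. On the left-hand side of each reaction stand two separate molecules. One is the carbonyl oxide, a three-atom chain C3, O1, O7, with C3 a methylene end, a formal positive charge on O1 and a formal negative charge on O7. The other is a five-membered ring ketone whose ring double bond joins C4 to C9. On the right-hand side of each reaction stands one neutral molecule with two five-membered rings that share one bond. Two bonds are new on that side: C3-C4 forms and O7-C9 forms. C3-O1 drops to a single bond, and C4-C9 drops to a single bond. The formal charges on O1 and O7 are gone. In both members the changed group stands directly on C4, an atom whose bonds change: on the left-hand side C4 is a carbon of the double bond, and on the right-hand side it is a ring-fusion carbon that also holds C3.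

Which member has the lower, that is the more negative, reaction energy is said only for differences above 1.0 kcal/mol; at neither level is a structure relaxed again: reactants and products stand as optimised at B3LYP-D3(BJ)/def2-SVP; right-hand side less left-hand side, taken between the separate, relaxed molecules of the two sides: that is either member's reaction energy; only the level changes; the reaction energies stay electronic and in the gas phase.

The reaction energies at M06-2X/def2-TZVP are -66.4 kcal/mol (the bromo member) and -62.4 kcal/mol (the methoxy member); the difference comes to 4.0 kcal/mol, and the lower value belongs to the bromo member.

At ωB97M-V/def2-TZVP, -67.2 kcal/mol is computed as the reaction energy of the bromo member, -63.2 kcal/mol as that of the methoxy member; the two differ by 4.0 kcal/mol, with the bromo member the lower.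

The difference, the methoxy member's reaction energy less the bromo member's, is what a formal exchange would cost or give: the methoxy member's reaction forwards together with the bromo member's backwards.

The shifts from M06-2X/def2-TZVP to ωB97M-V/def2-TZVP are -0.8 kcal/mol (the bromo member) and -0.8 kcal/mol (the methoxy member): the difference stays at +4.0 kcal/mol, the same to the tenth.

In this class, where 196 pairs of 175 reactions are counted, the median sizes are 0.3 kcal/mol for the shift of a reaction energy and 0.3 kcal/mol for the change of a difference; in eight pairs out of ten the change stays at 0.5 kcal/mol or less; a lower member can be named at M06-2X/def2-TZVP in 128 pairs: at ωB97M-V/def2-TZVP the same member is lower in 121, the other in none, and the call is too close in 7; this pair was itself counted.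

If the pair is a new one of this class, carry the difference at M06-2X/def2-TZVP over unchanged; eight times out of ten the difference at ωB97M-V/def2-TZVP lies within 0.5 kcal/mol of that; in 121 of the 128 ranked pairs the lower member stays the same; single reaction energies are shifted no more than differences in this class: 0.3 kcal/mol against 0.3 kcal/mol in the median; agreement between the two settings is counted; the accuracy of either level is a separate matter.

The rule holds exactly here: the difference is the same to the tenth at both settings; and the bromo member keeps the lower reaction energy from M06-2X/def2-TZVP to ωB97M-V/def2-TZVP.

How often such an estimate holds was counted on some computed cases of the class; for further cases it may hold less often.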